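Question: for the loss of methane from `C[CH:2]([CH3:7])[N:6]1C[CH2:3]1`, how high is the barrier, and how does that number move when the level of theory is changed on fixed geometries?

The bonds change in a ring of five atoms at the saddle point: H3, C3, N6, C2 and C7. Reading the labelled reaction `C[CH:2]([N:6]1C[CH2:3]1)[CH3:7]>>C[CH-:2][N+:6]1=[CH:3]C1.[CH4:7]` makes the connections plain. N6 is the nitrogen of the three-membered ring and carries an isopropyl group through C2. C7 is one of the two methyl groups on C2. C3 is a ring carbon next to N6, and H3 is a hydrogen on it. For methane to leave, three things must happen as drawn. The bond C2-C7 breaks and sets the methyl group free. The bond C3-H3 breaks and releases the hydrogen. The bond C7-H3 forms and completes the methane `C`. What stays is `C[CH-:2][N+:6]1=[CH:3]C1`, drawn with a negative formal charge on C2, a positive formal charge on N6 and a double bond from N6 to C3 inside the small ring. A neutral amine thus becomes a species with separated formal charges plus a small hydrocarbon.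

An energy needs a convention, and here the level is B3LYP-D3(BJ)/def2-SVP in the gas phase and the energies are given in electronic energy, unless something else is named; a barrier is counted from the minimum at the reactant end of the path. The saddle point and the minima on both sides of it were optimised at that level; every other level is a single point on those structures.

How high is the climb at the level of the geometries? The calculation gives an 83.7 kcal/mol barrier in electronic energy above the minimum at the reactant end of the path at B3LYP-D3(BJ)/def2-SVP in the gas phase. What does the reaction itself cost there? The calculation gives a reaction energy of 53.0 kcal/mol in electronic energy between the minima at the two ends of the path at B3LYP-D3(BJ)/def2-SVP in the gas phase.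

What remains when the dispersion term is left out of the same functional and basis set? The calculation then gives an 83.8 kcal/mol barrier in electronic energy above the minimum at the reactant end of the path at B3LYP/def2-SVP//B3LYP-D3(BJ)/def2-SVP in the gas phase, along with a reaction energy of 51.4 kcal/mol in electronic energy between the minima at the two ends of the path at B3LYP/def2-SVP//B3LYP-D3(BJ)/def2-SVP in the gas phase. For the difference between the two barriers, at B3LYP-D3(BJ)/def2-SVP, in electronic energy, the D3(BJ) dispersion term moves the barrier, counted from the minimum at the reactant end of the path, by 0.1 kcal/mol, which counts as about the same.

What does the other functional with its own basis set return? The calculation gives a 91.5 kcal/mol barrier in electronic energy above the minimum at the reactant end of the path at M06-2X/def2-TZVP//B3LYP-D3(BJ)/def2-SVP in the gas phase, and for the step as a whole a reaction energy of 58.4 kcal/mol in electronic energy between the minima at the two ends of the path at M06-2X/def2-TZVP//B3LYP-D3(BJ)/def2-SVP in the gas phase. As for the shift against the level of the geometries, going from B3LYP-D3(BJ)/def2-SVP to M06-2X/def2-TZVP//B3LYP-D3(BJ)/def2-SVP, in electronic energy in the gas phase, raises the barrier, counted from the minimum at the reactant end of the path, by 7.8 kcal/mol.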